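Start with what hangs on the reacting atoms. In the nitrone `CC/[CH:7]=[N+:2](/C)[O-:6]` the carbon C7 carries an ethyl group and one hydrogen, the nitrogen N2 carries a methyl group and a formal positive charge, and the oxygen O6 carries the formal negative charge. In the alkene `C[C:9](C(F)F)=[CH2:4]` the two ends differ: C4 is a bare methylene, while C9 bears a methyl group and a difluoromethyl group.

Two new bonds must close a ring of five atoms, and the alkene can meet the nitrone either way round. One orientation, as a drawn reaction, is `CC/[CH:7]=[N+:2](/C)[O-:6].C[C:9](C(F)F)=[CH2:4]>>CC[C@@H:7]1[N:2](C)[O:6][CH2:4][C@@:9]1(C)C(F)F`. Turned this way, C7-C9 forms and O6-C4 forms, and the substituted carbon C9 ends up bonded to carbon. That gives the exo substituted carbon at carbon path, with product `CC[C@@H:7]1[N:2](C)[O:6][CH2:4][C@@:9]1(C)C(F)F`, and the endo substituted carbon at carbon path, with product `CC[C@@H:7]1[N:2](C)[O:6][CH2:4][C@:9]1(C)C(F)F`. Turned the other way, C7-C4 forms and O6-C9 forms, and C9 ends up bonded to oxygen. That gives the exo substituted carbon at oxygen path, with product `CC[C@H:7]1[CH2:4][C@:9](C)(C(F)F)[O:6][N:2]1C`, and the endo substituted carbon at oxygen path, with product `CC[C@H:7]1[CH2:4][C@@:9](C)(C(F)F)[O:6][N:2]1C`. On every path C7-N2 drops to a single bond, and the alkene bond between C4 and C9 drops to a single bond as well.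

The forecaster reasoned that joining C7 to C9 would push the ethyl group against the methyl and difluoromethyl groups and would link the two most substituted ends. It expected that the small oxygen atom would accept the two groups on C9 and that C7 would bond to the open methylene C4. The forecaster judged that both at oxygen paths would therefore have barriers below both at carbon paths. The forecaster thought that each exo path would have a barrier below that of its endo partner.

What follows is electronic energy at ωB97M-V/def2-TZVP on geometries from B3LYP-D3(BJ)/def2-SVP in the gas phase, with each barrier counted from the separated molecules, wherever nothing else is named. The blind forecast that the barriers would rise in the order the exo substituted carbon at oxygen path, the endo substituted carbon at oxygen path, the exo substituted carbon at carbon path and the endo substituted carbon at carbon path holds as far as the calculation tells them apart: in rising order of the barrier in electronic energy above the separated molecules at ωB97M-V/def2-TZVP//B3LYP-D3(BJ)/def2-SVP in the gas phase: the exo substituted carbon at oxygen path, 12.3 kcal/mol; the endo substituted carbon at oxygen path, 13.4 kcal/mol; the exo substituted carbon at carbon path, 16.7 kcal/mol, and the endo substituted carbon at carbon path, 17.0 kcal/mol, about the same.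

Take the two at oxygen paths as a pair. The exo substituted carbon at oxygen path is favoured over the endo substituted carbon at oxygen path, of the paths computed, and the barrier in electronic energy above the separated molecules at ωB97M-V/def2-TZVP//B3LYP-D3(BJ)/def2-SVP in the gas phase of the endo substituted carbon at oxygen path lies 1.1 kcal/mol above that of the exo substituted carbon at oxygen path. Set the two exo paths against each other: the barrier in electronic energy above the separated molecules at ωB97M-V/def2-TZVP//B3LYP-D3(BJ)/def2-SVP in the gas phase of the exo substituted carbon at carbon path lies 4.4 kcal/mol above that of the exo substituted carbon at oxygen path.

How far have the new bonds come at the top of each path? The bond orders are of Wiberg's kind, in the IAO basis, at B3LYP-D3(BJ)/def2-SVP. Begin with the exo carbon at carbon structure. Here C7-C9 has covered 39% of the way to its product bond order at the transition state of the exo substituted carbon at carbon path, and O6-C4 has covered 42% of the way to its product bond order. At the transition state of the exo substituted carbon at carbon path, O6-C4 and C7-C9 are about equally far along, and the transition state of the exo substituted carbon at carbon path is central. Its endo partner has the same two bonds to watch: C7-C9 has covered 40% of the way to its product bond order at the transition state of the endo substituted carbon at carbon path, and O6-C4 has covered 42% of the way to its product bond order. At the transition state of the endo substituted carbon at carbon path, O6-C4 and C7-C9 are about equally far along, and the transition state of the endo substituted carbon at carbon path is central.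

The at oxygen pair makes a different set of bonds. On the exo side, C7-C4 has covered 43% of the way to its product bond order at the transition state of the exo substituted carbon at oxygen path, and O6-C9 has covered 33% of the way to its product bond order. In the same structure, the transition state of the exo substituted carbon at oxygen path is early. On the endo side, C7-C4 has covered 42% of the way to its product bond order at the transition state of the endo substituted carbon at oxygen path, and O6-C9 has covered 33% of the way to its product bond order. For this structure too, the transition state of the endo substituted carbon at oxygen path is early.

How evenly do the two new bonds form on each path? In rising order of the synchronicity at the transition state: the exo substituted carbon at oxygen path, 0.86, and the endo substituted carbon at oxygen path, 0.89, about the same; the exo substituted carbon at carbon path, 0.96, and the endo substituted carbon at carbon path, 0.98, about the same.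

Now the products. In rising order of the reaction energy in electronic energy between the separate, relaxed molecules of the two sides at ωB97M-V/def2-TZVP//B3LYP-D3(BJ)/def2-SVP in the gas phase: the exo substituted carbon at oxygen path, -35.1 kcal/mol; the endo substituted carbon at oxygen path, -33.4 kcal/mol; the exo substituted carbon at carbon path, -29.9 kcal/mol, and the endo substituted carbon at carbon path, -29.3 kcal/mol, about the same. Does the reaction energy go along with the barrier here?

Among the four paths, in every pair that differs in both, the lower barrier in electronic energy above the separated molecules at ωB97M-V/def2-TZVP//B3LYP-D3(BJ)/def2-SVP in the gas phase goes with the lower reaction energy between the separate, relaxed molecules of the two sides. The calculated paths are named endo and exo by the alkene's methyl group. The more usual naming goes by its difluoromethyl group, and swaps the two words. So wherever the forecast reasons from that group, its exo is the path called endo in the results, and its endo the path called exo, and the verdicts on it should be read with that swap.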